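The question is this: for the step `COC(=O)[C:4]1=[C:9](C2CC2)[C@H:8]2CC[C@@H:2]1[C:6]2=[O:3]>>COC(=O)[C:4]1=[CH:2]CC[CH:8]=[C:9]1C1CC1.[C-:6]#[O+:3]`, which bonds change, how high is the barrier, and where along the path does the transition state lie?

Start with the groups on and beside the reacting atoms. C6 is a ketone carbon, double-bonded to O3 and joined to the ring carbons C2 and C8, each of which carries one hydrogen. C2 has C4 as its neighbour, and C4 carries the methyl ester group. C8 has C9 as its neighbour, and C9 carries the cyclopropyl group. C4 and C9 share the ring double bond. A chain of two methylene carbons links C2 to C8, so C6 bridges these two atoms.

On the right of the arrow, C6 and O3 stand apart as carbon monoxide. The ring left behind carries two double bonds, with the ester still on C4 and the cyclopropyl group still on C9. So C8-C6 and C2-C6 break. C8-C9 rises to a double bond, C4-C2 rises to a double bond, C6-O3 rises to a triple bond, and C9-C4 drops to a single bond.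

As drawn, from left to right, this step is a cheletropic loss of carbon monoxide from a cyclic ketone to a diene.

The forecaster reasoned that both bonds to C6 would break in a single smooth stage with no hidden intermediate. It expected the transition state to lie roughly midway between reactant and product. The forecaster reasoned that breaking C2-C6 ahead of C8-C6 would give an allylic fragment ending beside C4. It thought that the ester on C4 would stabilise the character developing there (probably a mistake, since C4 is the middle carbon of that allylic fragment, where an ester helps little), and on that view it expected weaker help from the cyclopropyl group at C9 on the other side. The forecaster reasoned that two strong carbon-carbon bonds would have to stretch before the diene conjugation could be established. From that the forecaster inferred a value for the barrier.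

Now follow the path from the reactant end. What follows is electronic energy at B3LYP-D3(BJ)/def2-SVP in the gas phase wherever nothing else is named, with each barrier counted from the minimum at the reactant end of the path. Bond orders are Wiberg bond orders in the IAO basis.

On the climb, the eye goes to the two bonds from C6, and at 23% of the stretch of the path in which the bonds change the electronic energy at B3LYP-D3(BJ)/def2-SVP in the gas phase is 24.7 kcal/mol above the minimum at the reactant end of the path, with C8-C6 at 1.89 Å (bond order 0.67), C2-C6 at 1.77 Å (0.76).

Where is the summit of the path? The transition state lies at 51% of the stretch of the path in which the bonds change. Reaching that saddle point takes a barrier of 38.2 kcal/mol in electronic energy above the minimum at the reactant end of the path at B3LYP-D3(BJ)/def2-SVP in the gas phase. Beside it stands a barrier of 41.8 kcal/mol in electronic energy above the minimum at the reactant end of the path at ωB97M-V/def2-TZVP//B3LYP-D3(BJ)/def2-SVP in the gas phase. On the height itself, the blind forecast of 33.0 kcal/mol for the barrier in electronic energy above the minimum at the reactant end of the path at B3LYP-D3(BJ)/def2-SVP in the gas phase lies 5.2 kcal/mol under the calculated value. The blind forecast that the transition state would be central holds: judged by how far the bond changes have come, the transition state is central.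

Do the two breaking bonds change together or one after the other? C8-C6 is half changed at 42% of the stretch of the path in which the bonds change, and C2-C6 is half changed at 47% of that stretch. The blind forecast that C2-C6 would change before C8-C6 along the path has the numbers leaning against it: they put C8-C6 ahead, though not by enough on every measure for a firm call. As to the overall course, the forecast that the path would run in one stage holds: the path runs in one stage.

Beyond the saddle point, the same two bonds are still the ones to look at, and at 99% of the stretch of the path in which the bonds change the electronic energy at B3LYP-D3(BJ)/def2-SVP in the gas phase is 25.2 kcal/mol above the minimum at the reactant end of the path, with C8-C6 at 2.68 Å (bond order 0.05), C2-C6 at 2.64 Å (0.05). The point at 99% of that stretch is not the path's end: its energy stands 11.9 kcal/mol above the minimum at the product end of the path. The step has a reaction energy in electronic energy between the minima at the two ends of the path at B3LYP-D3(BJ)/def2-SVP in the gas phase that comes to 13.3 kcal/mol.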